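The two ends of the reacting chain carry different groups. The reactant `C/[CH:1]=[CH:9]/[CH2:5][CH2:8]/[CH:6]=[CH:4]/c1cccc(C#N)c1` has a methyl group on C1 and a meta-cyanophenyl ring on C4, while C5 and C8 are methylene carbons. C1 is double-bonded to C9 and C4 is double-bonded to C6. The atoms C1, C9, C5, C8, C6 and C4 form an open chain, with C5-C8 at its centre.

The reaction joins the two ends of that chain: `C/[CH:1]=[CH:9]/[CH2:5][CH2:8]/[CH:6]=[CH:4]/c1cccc(C#N)c1>>C[C@@H:1]([CH:9]=[CH2:5])[C@@H:4](c1cccc(C#N)c1)[CH:6]=[CH2:8]`. C1-C4 forms, C5-C8 breaks, C9-C5 rises to a double bond, C8-C6 rises to a double bond, C1-C9 drops to a single bond and C6-C4 drops to a single bond. The methyl group and the aryl ring end up on neighbouring carbons, with C9 and C5 as one vinyl group and C6 and C8 as the other.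

Two paths set out from this one reactant, and both make and break the same bonds through a ring of six reacting atoms. They go by the names chair and boat. At the chair saddle point the six atoms lie roughly as in the chair form of cyclohexane, and at the boat saddle point roughly as in the boat form. The chair path ends in `[CH2:8]=[CH:6][C@H:4](c1cccc(C#N)c1)[C@@H:1](C)[CH:9]=[CH2:5]` and the boat path in `[CH2:5]=[CH:9][C@H:1](C)[C@@H:4]([CH:6]=[CH2:8])c1cccc(C#N)c1`, and the two products differ in the relative configuration of C1 and C4.

From the structures alone the forecaster reasoned that the chair would keep the two allylic halves staggered. The forecaster reasoned that the boat would eclipse those halves and bring C9 and C6 over each other. It argued that the methyl group and the aryl ring would be forced toward each other in the boat. It thought that aryl conjugation would moderate the gap slightly. The forecaster expected that the chair transition state would lie clearly below the boat.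

Unless something else is named, barriers are counted from the reactant at its lowest located minimum and given in electronic energy, in the gas phase, at ωB97M-V/def2-TZVP//B3LYP-D3(BJ)/def2-SVP. The blind forecast that the chair path would have the lower barrier holds: the barrier in electronic energy above the reactant at its lowest located minimum at ωB97M-V/def2-TZVP//B3LYP-D3(BJ)/def2-SVP in the gas phase on the chair path, 39.3 kcal/mol, is lower than that on the boat path, 47.5 kcal/mol. On the size of the separation, the blind forecast of 6.0 kcal/mol for the gap by which the chair path would lie below the other, both barriers taken in electronic energy above the reactant at its lowest located minimum at ωB97M-V/def2-TZVP//B3LYP-D3(BJ)/def2-SVP in the gas phase, came out 2.2 kcal/mol too small. In the calculation, the barrier in electronic energy above the reactant at its lowest located minimum at ωB97M-V/def2-TZVP//B3LYP-D3(BJ)/def2-SVP in the gas phase of the chair path lies 8.2 kcal/mol below that of the boat path. The chair path is favoured over the boat path, of the paths computed.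

The two products can be set side by side: the reaction energy in electronic energy between the reactant and the product, each at its lowest located minimum at ωB97M-V/def2-TZVP//B3LYP-D3(BJ)/def2-SVP in the gas phase on the boat path, 5.3 kcal/mol, and that on the chair path, 5.4 kcal/mol, are about the same. The same two transition states also carry a second pair of barriers. In the calculation, the barrier in electronic energy above the reactant at its lowest located minimum at B3LYP-D3(BJ)/def2-SVP in the gas phase on the boat path, 39.4 kcal/mol, is higher than that on the chair path, 33.8 kcal/mol.

The next question is where each path stands at its saddle point. The charges are IAO charges and the bond orders are of Wiberg's kind, in the IAO basis, at B3LYP-D3(BJ)/def2-SVP. The transition state is central in both paths. For the forming bond, C1-C4 at the chair transition state, 2.17 Å, is shorter than that bond at the boat transition state, 2.34 Å. For the breaking bond, C5-C8 at the chair transition state, 2.26 Å, is shorter than that bond at the boat transition state, 2.43 Å. Inside the boat structure, C5-C8 is further along than C1-C4 at the boat transition state. Turning to the four carbons at the ends of these two bonds, the two paths are about the same in the charge on C1, the charge on C5, the charge on C8 and the charge on C4, all at the transition state.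

Does the C1-C4 distance at the transition state go along with the barrier in this pair?

In this pair the lower barrier in electronic energy above the reactant at its lowest located minimum at ωB97M-V/def2-TZVP//B3LYP-D3(BJ)/def2-SVP in the gas phase goes with the shorter C1-C4 distance at the transition state.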